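Let us begin with what stays the same. Both reactions use one aldehyde, `O=Cc1cc(F)cc(F)c1`, and both build the same kind of ring from it and a four-carbon diene chain. We draw the methyl case on the board: `C/[CH:2]=[CH:8]/[CH:7]=[CH2:9].Fc1cc(F)cc([CH:1]=[O:5])c1>>C[C@@H:2]1[CH:8]=[CH:7][CH2:9][O:5][C@H:1]1c1cc(F)cc(F)c1`. Two bonds form, C2-C1 and C9-O5. Reading along the drawn product, C1-O5 drops to a single bond, C2-C8 and C7-C9 drop to single bonds, and C8-C7 rises to a double bond. The new ring holds six atoms: C2, C8, C7, C9, O5 and C1.

Now the one change. The diene `[CH2:9]=[CH:7]/[CH:8]=[CH:2]/C` carries a methyl group on C2, and the diene `[CH2:9]=[CH:7]/[CH:8]=[CH:2]/SC` carries a methylthio group at that position. C2 is one end of the new bond C2-C1, and the group sits directly on that reacting atom. C9, the methylene end, lies at the other end of the diene chain.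

Let us put the open questions on the board. How high is the barrier in each member? How far has each new bond come at the transition state? What charge sits on C2 there? Where does each reaction end?

We take the energies to begin with. Unless something else is named, an energy here is an electronic energy at ωB97M-V/def2-TZVP on geometries from B3LYP-D3(BJ)/def2-SVP in the gas phase and a barrier is counted from the separated molecules. From the methylthio member to the methyl member the barrier in electronic energy above the separated molecules at ωB97M-V/def2-TZVP//B3LYP-D3(BJ)/def2-SVP in the gas phase goes up by 1.6 kcal/mol, from 25.0 kcal/mol to 26.6 kcal/mol.

Now we look inside the two transition states. For this part, bond orders are Wiberg bond orders in the IAO basis and charges are IAO charges, at B3LYP-D3(BJ)/def2-SVP. In each member the reacting atoms form a ring of six atoms, and the shape is exo. The bond to ask about next is C2-C1, on the atom that carries the group. Then comes C9-O5, at the other end of the chain. The two members are about the same in the share of its change in bond order that C2-C1 has made, the share of its change in bond order that C9-O5 has made, the charge on C9, the charge on C1 and the charge on O5, all at the transition state. Within the methyl member we can set the two new bonds side by side: at the transition state of the methyl member, C9-O5 and C2-C1 are about equally far along. Along the path, the transition state is central in both members.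

That leaves C2 itself, the atom where we made the change. The charge on C2 at the transition state of the methylthio member, -0.26 e, is more negative than that at the transition state of the methyl member, -0.12 e.

We follow each reaction through to its ring. For the two ends of the path, the reaction energy in electronic energy between the separate, relaxed molecules of the two sides at ωB97M-V/def2-TZVP//B3LYP-D3(BJ)/def2-SVP in the gas phase for the methylthio member, -23.5 kcal/mol, and that for the methyl member, -24.4 kcal/mol, are about the same.

One pair of barriers remains, from the geometry stage of the calculation. The barrier in electronic energy above the separated molecules at B3LYP-D3(BJ)/def2-SVP in the gas phase for the methylthio member, 18.6 kcal/mol, is lower than that for the methyl member, 21.0 kcal/mol.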